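Look at the two atoms that react in `C(O)[C@@H]([C@H](O)C)[N:8]1CCC(CC1)c1[nH]c(c(-c2ccncc2)c1)-c1ccc(cc1)F.[CH3:3][Br:6]>>C[C@@H](O)[C@H](CO)[N@+:8]1([CH3:3])CC[C@H](c2cc(-c3ccncc3)c(-c3ccc(F)cc3)[nH]2)CC1.[Br-:6]`. N8 is the nitrogen of a six-membered ring, and it carries three carbons: two ring carbons and a side-chain carbon that bears a hydroxymethyl group and a hydroxyethyl group. C3 carries three hydrogens and Br6. On the right of the arrow, N8-C3 forms and C3-Br6 breaks. In the product N8 has a positive formal charge, and Br6 stands alone as the bromide ion. In kind, the step is a displacement of halide from an alkyl halide by a tertiary amine.

How high does the barrier lie? Which kind of energy do you mean, and where do you put the zero? Before any number, one convention: the scale is gas-phase electronic energy, from the isolated molecules, unless said otherwise. Behind energies and geometries stands OrbMol v2, which is a neural network potential.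

So what does the saddle point cost you in these terms? The computation shows a barrier of 25.6 kcal/mol in electronic energy above the separate molecules. A single initial conformer underlies the barrier.

Now change the kind of energy. Treating low modes after Grimme places each vibration's entropy between that of a harmonic oscillator and that of a free rotor, closer to the rotor the softer the vibration, while zero-point energy and enthalpy stay harmonic. What happens to our case? Here, free energy (low modes after Grimme, at 298 K and 1 atm) in place of electronic energy lifts the barrier counted from the separated molecules by 13.9 kcal/mol. You now have a barrier of 39.5 kcal/mol in free energy above the separate molecules.

Next, the zero. Two molecules offer you two choices: the partners apart, or the partners lying as a pair. The second choice gives a barrier of 30.7 kcal/mol in electronic energy above the partners' complex. How far apart do the two zeros lie? Counting from the complex of the two partners instead of the separate molecules adds 5.1 kcal/mol to the electronic barrier. In free energy, the paired partners give a barrier of 33.0 kcal/mol in free energy above the partners' complex. The potential imitates ωB97M-V with def2-TZVPD.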